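`CN(C)C(=O)[CH:3]=[N+:7]=[N-:9].C/[CH:2]=[CH:5]/C=O`

Five atoms carry every change in this step, and at the saddle point they form a ring: C3, N7 and N9 of `CN(C)C(=O)[CH:3]=[N+:7]=[N-:9]`, with C2 and C5 of `C/[CH:2]=[CH:5]/C=O`. What can be read off the drawings alone? C3 holds the dimethylamide carbonyl group and is doubly bonded to N7, which bears the positive formal charge; N9 is the terminal nitrogen with the negative one. In the other molecule C2 holds a methyl group and C5 the aldehyde group. Two bonds form: C3-C5 closes at one end, N9-C2 closes at the other. Within the ring C3-N7 drops to a single bond, and C5-C2 drops to a single bond as well. The product is `CN(C)C(=O)[C@H:3]1[N:7]=[N:9][C@H:2](C)[C@H:5]1C=O`, in which the drawn ring has five members.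

How high is the saddle point, and counted from where? A convention has to be fixed ahead of any energy: barriers are counted from the separated molecules; unless something else is named they are given in electronic energy, in the gas phase, at B3LYP-D3(BJ)/def2-SVP. All structures, the saddle point and the minima on both sides, were optimised at B3LYP-D3(BJ)/def2-SVP, and every other level is a single point on them. On its own structures the calculation finds a barrier of 12.9 kcal/mol in electronic energy above the separated molecules at B3LYP-D3(BJ)/def2-SVP in the gas phase. What does the ring closure give back? The answer is a reaction energy in electronic energy between the separate, relaxed molecules of the two sides at B3LYP-D3(BJ)/def2-SVP in the gas phase that comes to -27.0 kcal/mol.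

How much of that number belongs to the level? Take next the level that shares the functional's name and differs in its basis set. It yields a barrier of 11.4 kcal/mol in electronic energy above the separated molecules at B3LYP-D3(BJ)/6-31G(d)//B3LYP-D3(BJ)/def2-SVP in the gas phase, and going from B3LYP-D3(BJ)/def2-SVP to B3LYP-D3(BJ)/6-31G(d)//B3LYP-D3(BJ)/def2-SVP, in electronic energy in the gas phase, lowers the barrier, counted from the separated molecules, by 1.5 kcal/mol. For the two sides of the step it returns a reaction energy in electronic energy between the separate, relaxed molecules of the two sides at B3LYP-D3(BJ)/6-31G(d)//B3LYP-D3(BJ)/def2-SVP in the gas phase that comes to -29.7 kcal/mol.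

What remains is the level with another name in both parts. Here the same structures show a barrier of 20.6 kcal/mol in electronic energy above the separated molecules at M06-2X/def2-TZVP//B3LYP-D3(BJ)/def2-SVP in the gas phase. For the product side one finds a reaction energy in electronic energy between the separate, relaxed molecules of the two sides at M06-2X/def2-TZVP//B3LYP-D3(BJ)/def2-SVP in the gas phase that comes to -26.9 kcal/mol. As for the distance from the geometry's own level, going from B3LYP-D3(BJ)/def2-SVP to M06-2X/def2-TZVP//B3LYP-D3(BJ)/def2-SVP, in electronic energy in the gas phase, raises the barrier, counted from the separated molecules, by 7.7 kcal/mol.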